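We put `CCS[C@H]1C[C@H:2]2[CH:1]=[N:6][C@@H:3]1[N:8]=[N:5]2>>CCS[C@H]1C[CH:2]=[CH:1][N:6]=[CH:3]1.[N:5]#[N:8]` on the board and ask which bonds have to be made and broken. As drawn, C2-N5 and N8-C3 break, and no new pair of atoms gets joined. As drawn, from left to right, this step is a retro-Diels-Alder loss of dinitrogen from the bridged adduct of an azine and an alkene or allene.

Bonds that stay in place change their order as well. N5-N8 goes from the double bond of the bridge to the triple bond of `N#N`. C2-C1 rises to a double bond, C3-N6 rises to a double bond, and N6-C1 drops to a single bond. What stays behind is `CCS[C@@H]1[CH:3]=[N:6][CH:1]=[CH:2]C1`, a six-membered ring with the ethylthio group on the carbon beside C3.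

So we have one saddle point to talk about, and we ask how high it stands. What number do we write beside it? How far does that number move when we keep the geometries and change the method for the energy? What does a continuum around the molecule do to it?

Before any number goes on the board, we agree on the setting, unless another is named: electronic energy, ωB97M-V/def2-TZVP//B3LYP-D3(BJ)/def2-SVP, the gas phase, with a barrier measured from the reactant at its lowest located minimum. Our saddle point carries a 10.0 kcal/mol barrier at ωB97M-V/def2-TZVP//B3LYP-D3(BJ)/def2-SVP in the gas phase, in electronic energy, above the reactant at its lowest located minimum.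

Now we hold the structures still and swap the method. On the geometries optimised at B3LYP-D3(BJ)/def2-SVP, the saddle point's and those of the minima on both sides, the barrier in electronic energy above the reactant at its lowest located minimum in the gas phase comes to 6.7 kcal/mol at B3LYP-D3(BJ)/def2-SVP, 8.7 kcal/mol at M06-2X/def2-TZVP, 11.5 kcal/mol at ωB97X-D/def2-SVP, 10.2 kcal/mol at ωB97X-D/def2-TZVP and 10.0 kcal/mol at ωB97M-V/def2-TZVP. Each of these can be set against the method that made the geometries. With B3LYP-D3(BJ)/def2-SVP as the reference, M06-2X/def2-TZVP//B3LYP-D3(BJ)/def2-SVP gives a barrier, counted from the reactant at its lowest located minimum, that is 2.0 kcal/mol higher, in electronic energy in the gas phase. Next, with B3LYP-D3(BJ)/def2-SVP as the reference, ωB97X-D/def2-SVP//B3LYP-D3(BJ)/def2-SVP gives a barrier, counted from the reactant at its lowest located minimum, that is 4.8 kcal/mol higher, in electronic energy in the gas phase. Then, with B3LYP-D3(BJ)/def2-SVP as the reference, ωB97X-D/def2-TZVP//B3LYP-D3(BJ)/def2-SVP gives a barrier, counted from the reactant at its lowest located minimum, that is 3.5 kcal/mol higher, in electronic energy in the gas phase.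

We turn to the surroundings and wrap the molecule in a continuum. Going from the gas phase to a conductor-like polarizable continuum model of acetonitrile at B3LYP-D3(BJ)/def2-SVP, in electronic energy, raises the barrier, counted from the reactant at its lowest located minimum, by 1.9 kcal/mol. Beside that, going from the gas phase to the SMD (solvation model based on density) continuum model of acetonitrile at B3LYP-D3(BJ)/def2-SVP, in electronic energy, raises the barrier, counted from the reactant at its lowest located minimum, by 2.4 kcal/mol. And for a second solvent, going from the gas phase to the SMD (solvation model based on density) continuum model of toluene at B3LYP-D3(BJ)/def2-SVP, in electronic energy, raises the barrier, counted from the reactant at its lowest located minimum, by 1.2 kcal/mol.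

Where does the step lead? The step has a reaction energy of -34.9 kcal/mol at B3LYP-D3(BJ)/def2-SVP in the gas phase, in electronic energy, between the minima at the two ends of the path. The calculation finds a reaction energy of -36.5 kcal/mol at ωB97M-V/def2-TZVP//B3LYP-D3(BJ)/def2-SVP in the gas phase, in electronic energy, between the minima at the two ends of the path.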